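Two starting structures, the nitrone `c1ccc([N+:8](=[CH2:1])[O-:2])cc1` and the terminal alkyne `FC[C:9]#[CH:5]`, can join in two ways, and the paths differ in which alkyne carbon goes to which end of the nitrone. In the nitrone, the methylene carbon C1 is doubly bonded to N8, and N8 also carries O2 and the phenyl group. In the alkyne, C9 bears the fluoromethyl group, C5 bears the terminal hydrogen, and a triple bond joins the two.

On the substituted carbon at oxygen path, `c1ccc([N+:8](=[CH2:1])[O-:2])cc1.FC[C:9]#[CH:5]>>FC[C:9]1=[CH:5][CH2:1][N:8](c2ccccc2)[O:2]1`, C1-C5 and O2-C9 form, and the product `FCC1=CCN(c2ccccc2)O1` has the fluoromethyl-bearing carbon bonded to oxygen. On the substituted carbon at carbon path, `c1ccc([N+:8](=[CH2:1])[O-:2])cc1.FC[C:9]#[CH:5]>>FC[C:9]1=[CH:5][O:2][N:8](c2ccccc2)[CH2:1]1`, C1-C9 and O2-C5 form, and the product `FC[C:9]1=[CH:5][O:2][N:8](c2ccccc2)[CH2:1]1` has that same carbon bonded to C1 and the terminal carbon bonded to oxygen. Each product holds a ring of five atoms: O2, N8, C1 and the two alkyne carbons. On either path C1-N8 drops to a single bond, and the triple bond between C5 and C9 stands as a double bond in the ring. The two products are isomers, and as drawn the fluoromethyl group and the phenyl group stay unchanged on both paths.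

Three questions are open. How far have the new bonds come at each transition state? How high is the barrier on each path? And in what respects do the two transition states differ?

Bond progress and charges need a definition: by bond order is meant the Wiberg bond order in the IAO basis, by charge the IAO charge, at B3LYP-D3(BJ)/def2-SVP. At each transition state the reacting atoms form a ring of five atoms. The optimised structures give the distances of the two new bonds. One saddle point shows C1-C5 at 2.16 Å and O2-C9 at 2.25 Å at the transition state of the substituted carbon at oxygen path, and its rival shows C1-C9 at 2.20 Å and O2-C5 at 2.11 Å at the transition state of the substituted carbon at carbon path.

The height of each barrier is the next matter: what follows is electronic energy at ωB97M-V/def2-TZVP on geometries from B3LYP-D3(BJ)/def2-SVP in the gas phase, with each barrier counted from the separated molecules, wherever nothing else is named. Taking the two paths in the order in which they were set out, from the substituted carbon at oxygen path to the substituted carbon at carbon path the barrier in electronic energy above the separated molecules at ωB97M-V/def2-TZVP//B3LYP-D3(BJ)/def2-SVP in the gas phase goes up by 1.6 kcal/mol, from 6.9 kcal/mol to 8.5 kcal/mol. On these two barriers, the substituted carbon at oxygen path is favoured over the substituted carbon at carbon path, of the paths computed.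

What then separates the two transition states? The nitrone end offers two atoms that take part on either path. For the methylene carbon, the charge on C1 at the transition state of the substituted carbon at oxygen path, -0.18 e, and that at the transition state of the substituted carbon at carbon path, -0.18 e, are about the same. For the oxygen, the charge on O2 at the transition state of the substituted carbon at oxygen path, -0.46 e, is more negative than that at the transition state of the substituted carbon at carbon path, -0.43 e.

The alkyne carbons change partners across the fork: C5 meets C1 on one path and O2 on the other, and C9 does the reverse. Which charges do they carry at the two saddle points? The calculation has C5 with a charge of -0.24 e at the transition state of the substituted carbon at oxygen path next to C9 with a charge of 0.01 e. The rival structure has C5 with a charge of -0.14 e at the transition state of the substituted carbon at carbon path next to C9 with a charge of -0.12 e.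

A separate question is the balance between new bonds. C1-C9 and O2-C5 are about equally far along at the transition state of the substituted carbon at carbon path. Where do the saddle points lie along the paths? The transition state is early in both paths.

The isomeric products can be set side by side as well. For these two rings, the reaction energy in electronic energy between the separate, relaxed molecules of the two sides at ωB97M-V/def2-TZVP//B3LYP-D3(BJ)/def2-SVP in the gas phase on the substituted carbon at oxygen path, -56.6 kcal/mol, is lower than that on the substituted carbon at carbon path, -55.5 kcal/mol. The same two saddle points can also be read at the level of their geometries: the barrier in electronic energy above the separated molecules at B3LYP-D3(BJ)/def2-SVP in the gas phase on the substituted carbon at oxygen path, 1.7 kcal/mol, and that on the substituted carbon at carbon path, 2.4 kcal/mol, are about the same.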